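`Cc1ccc([N:4]=[N+:2]=[N-:1])cc1.C1[CH:8]=[CH:6]1`

Two bonds have to be made, N4-C8 and N1-C6, while N4-N2 drops to a single bond and C8-C6 drops to a single bond. The atoms involved belong to two small molecules. The first partner is an aryl azide, `Cc1ccc([N:4]=[N+:2]=[N-:1])cc1`. Its three nitrogen atoms form an unbranched chain: N4 carries the aromatic ring, N2 is the central atom with a formal positive charge, and N1 is the terminal atom with a formal negative charge and no substituent. The six-membered aromatic ring has one further substituent, a methyl group, on the ring carbon para to the one attached to N4. The second partner is cyclopropene, `C1[CH:8]=[CH:6]1`, a three-membered carbocycle. C6 and C8 are its two alkene carbons, each with one hydrogen and no other substituent. A methylene group, the third ring member, stands next to both of them. The product is `Cc1ccc([N:4]2[N:2]=[N:1][C@@H:6]3C[C@H:8]23)cc1`, a neutral bicycle with no formal charges. In it, a five-membered ring and a three-membered ring share one edge. Read round, the five-membered ring runs N4, N2, N1, C6, C8. N2 and N1 are drawn there with a double bond between them, and neither carries a substituent. The aryl group stays on N4, now a ring nitrogen, with its methyl group still para. The methylene group now bridges C6 and C8 in a cyclopropane ring, and the shared edge is C6-C8. Each of these two carbons keeps its hydrogen and is drawn as a stereocentre.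

For this reaction's class there is a card, counted over 52 reactions that we computed ourselves; as drawn, each is a 1,3-dipolar cycloaddition of an azide to an alkene, and each has a path that joins its two ends; all of them pair an azide with a cyclopropene. At ωB97M-V/def2-TZVP//B3LYP-D3(BJ)/def2-SVP in the gas phase, all energies are electronic; a barrier counts from the separated molecules. From 13.7 kcal/mol to 15.8 kcal/mol run the middle eight tenths of the card's barriers; the median of all is 14.8 kcal/mol. The card's test on itself: each member is left out in turn and given the median of the others; the mean absolute error is 0.9 kcal/mol, and 90% of the estimates lie within two kcal/mol. For this reaction the estimate, the median of the other members, is 14.8 kcal/mol. Calculated, the barrier is 14.3 kcal/mol. Among the card's barriers this one lies inside the span that holds eight of ten. The estimate is 0.5 kcal/mol too high; this miss is about as large as the card's mean error, 0.9 kcal/mol. At the saddle point, for N4-C8 eight of ten of the card's reactions have 2.21 Å to 2.31 Å, the card estimates 2.25 Å, and the calculation gives 2.24 Å; for N1-C6 eight of ten of the card's reactions have 2.19 Å to 2.26 Å, the card estimates 2.23 Å, and the calculation gives 2.24 Å. As judged by how far its bonds have changed, the saddle point is early.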